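Question: how does the carboxyl group of `C=C=NC(=O)O` travel from nitrogen to carbon to give `N#CCC(=O)O`, in what sequence do the bonds change, and how high is the barrier?

The answer starts from the drawn structures. In the labelled reactant `O=[C:6](O)[N:5]=[C:9]=[CH2:4]` the atoms N5, C9 and C4 stand in a row, joined by two cumulated double bonds. C4 is a terminal methylene end that bears two hydrogens. N5 bears the carboxyl carbon C6, and C6 in turn bears a carbonyl oxygen and a hydroxyl group. In the product `O=[C:6](O)[CH2:4][C:9]#[N:5]` the same carboxyl carbon sits on C4, and N5 is the end of a cyano group. The bond C4-C6 forms. The bond C6-N5 breaks. The bond C9-N5 is drawn double in the reactant and triple in the product, while that between C4 and C9 is drawn double in the reactant and single in the product. The reacting atoms C4, C9, N5 and C6 form a ring of four atoms at the transition state.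

What would one say from the structures alone? A forecaster reasoned that C4 is the nucleophilic end of the cumulated system and that C6 is electrophilic. It therefore expected C4 to build the new bond to C6 at the outset. The link from C6 to N5 was expected to let go only once that new contact was substantial. The forecaster pictured an addition followed by an expulsion, so the path should pass one saddle point in two distinguishable stages. For the barrier, the forecaster argued that the four-membered arrangement would force awkward angles and that the hydroxyl group should temper the electrophilicity of C6. As to position, the forecaster thought that the pull of a stable product would shift the saddle point toward the reactant, while the late cleavage would push it the other way, and it guessed a central position.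

Now the path itself, with two conventions stated beforehand. For all that comes next, energies are given in electronic energy at B3LYP-D3(BJ)/def2-SVP in the gas phase, unless something else is named, and a barrier is counted from the minimum at the reactant end of the path. Also, the bond orders are of Wiberg's kind, in the IAO basis.

The place to look at on the way up is the carboxyl carbon, standing between the nitrogen it leaves and the carbon it seeks: at 49% of the stretch of the path in which the bonds change the electronic energy at B3LYP-D3(BJ)/def2-SVP in the gas phase is 64.4 kcal/mol above the minimum at the reactant end of the path, with C4-C6 at 2.30 Å (bond order 0.19), C6-N5 at 1.92 Å (0.37). On the sequence of the two bonds, the blind forecast that C4-C6 would change before C6-N5 along the path does not hold: along the path C6-N5 changes before C4-C6. The forecast that the path would run in two stages does not hold: along the path the bonds change in one stage. Where the saddle point stands: the forecast that the transition state would be central holds: judged by how far the bond changes have come, the transition state is central.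

The top of the path corresponds to a barrier of 65.5 kcal/mol in electronic energy above the minimum at the reactant end of the path at B3LYP-D3(BJ)/def2-SVP in the gas phase. A single-point energy on the same geometry yields a barrier of 64.2 kcal/mol in electronic energy above the minimum at the reactant end of the path at ωB97M-V/def2-TZVP//B3LYP-D3(BJ)/def2-SVP in the gas phase. Regarding the height, the blind forecast of 34.0 kcal/mol for the barrier in electronic energy above the minimum at the reactant end of the path at B3LYP-D3(BJ)/def2-SVP in the gas phase lies 31.5 kcal/mol under the calculated value.

What remains is the product end, where the carboxyl carbon has arrived at the methylene carbon: at 100% of the stretch of the path in which the bonds change the electronic energy at B3LYP-D3(BJ)/def2-SVP in the gas phase is 6.5 kcal/mol above the minimum at the reactant end of the path, with C4-C6 at 1.63 Å (bond order 0.86), C6-N5 at 2.54 Å (0.04).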